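`C[C@:9]12[CH:7]=[CH:4][C@H:5]([O:11][C:2]1=O)[CH:6]=[C:8]2c1cccs1>>C[c:9]1[cH:7][cH:4][cH:5][cH:6][c:8]1-c1cccs1.O=[C:2]=[O:11]`

`C[C@@:9]12[CH:7]=[CH:4][C@@H:5]([O:11][C:2]1=O)[CH:6]=[C:8]2C(F)(F)F>>C[c:9]1[cH:7][cH:4][cH:5][cH:6][c:8]1C(F)(F)F.O=[C:2]=[O:11]`

Each of the two reactions drawn here, read from left to right, is a retro-Diels-Alder loss of carbon dioxide from the bicyclic adduct of a 2-pyrone and an alkyne.

What stays the same in both reactions is the bicyclic frame: in the 2-thienyl member and the trifluoromethyl member alike, a six-membered carbocycle is spanned by a lactone bridge. C9 and C5 are the two bridgeheads; C9 carries a methyl group and C5 a hydrogen. Three two-atom bridges join them: C7 and C4, linked by a double bond; C8 and C6, also linked by a double bond; and the lactone unit, in which the carbonyl carbon C2 is bonded to C9 and the ring oxygen O11 to C5.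

Two bonds break in both reactions, C9-C2 and C5-O11, and the drawing shows no bond forming between atoms that were apart. O11-C2 rises to a double bond. The atoms C9, C7, C4, C5, C6 and C8 remain joined in their ring.

The one group that differs stands on C8: a thiophene ring, bound through the carbon next to sulfur, in the 2-thienyl member, and a carbon bearing three fluorines in the trifluoromethyl member. C8 is neither end of a breaking bond; it is bonded directly to C9, one end of C9-C2, and stands two bonds from C5.

Each member gives carbon dioxide and a benzene ring with the methyl group on C9 and the varied group on the neighbouring C8.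

The barriers are given in electronic energy, in the gas phase; each structure is the one optimised at B3LYP-D3(BJ)/def2-SVP, whatever the level of its energy; either member's barrier starts from the reactant at its lowest located minimum; gaps of 1.0 kcal/mol or less are left uncalled.

At B3LYP/def2-SVP the barrier is 14.4 kcal/mol for the 2-thienyl member and 15.3 kcal/mol for the trifluoromethyl member: the two lie 0.9 kcal/mol apart, too close to call.

At B3LYP-D3(BJ)/def2-SVP one finds a barrier of 13.8 kcal/mol for the 2-thienyl member and of 14.9 kcal/mol for the trifluoromethyl member; the 2-thienyl member's is the lower by 1.1 kcal/mol.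

The change from B3LYP/def2-SVP to B3LYP-D3(BJ)/def2-SVP moves the 2-thienyl member's barrier by -0.6 kcal/mol and the trifluoromethyl member's by -0.4 kcal/mol; the gap between the two, counted as the trifluoromethyl member's barrier less the 2-thienyl member's, changes from +0.9 kcal/mol to +1.1 kcal/mol, by 0.2 kcal/mol.

Among 329 counted pairs that 247 reactions of the class form, 0.3 kcal/mol is the median size of a barrier's move and 0.1 kcal/mol that of a gap's; eight of ten gaps move by 0.3 kcal/mol or less; of the 126 pairs whose gap is called at B3LYP/def2-SVP, the order at B3LYP-D3(BJ)/def2-SVP is the same in 116, the reverse in none and too close to call in 10; this pair is one of those counted.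

Should a further pair of this class come up, the gap at B3LYP/def2-SVP carries over to B3LYP-D3(BJ)/def2-SVP as it is, within 0.3 kcal/mol in eight cases of ten; the barriers themselves move at least twice as far: 0.3 kcal/mol in the median against 0.1 kcal/mol; how true either level is lies outside these numbers.

With 0.2 kcal/mol, the move of this pair's gap lies within the allowance of 0.3 kcal/mol; at B3LYP/def2-SVP the two are too close to call; at B3LYP-D3(BJ)/def2-SVP the 2-thienyl member has the lower barrier.

How often such an estimate holds was counted on some computed cases of the class; for further cases it may hold less often.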